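In `[n:5]1c2n(C(C)(C)C)ncc2c(Nc2ccc(cc2)OC(F)(F)F)nc1.C(=C)[CH2:3][Br:1]>>O(c1ccc(Nc2nc[n+:5]([CH2:3]C=C)c3n(C(C)(C)C)ncc23)cc1)C(F)(F)F.[Br-:1]`, the reacting nitrogen N5 is a ring atom of the substrate and carries no substituent of its own. Its two neighbours are a ring carbon bearing hydrogen and a fusion carbon, and that fusion carbon is bonded to the ring nitrogen carrying the tert-butyl group. The substrate is a fused pair of rings, one five-membered and one six-membered. An amine nitrogen linked to a para-trifluoromethoxyphenyl group stands on another carbon of the six-membered ring. In the allyl bromide, C3 is a methylene carbon that carries Br1 and a vinyl group. Between the two sides of the drawing, N5-C3 forms and C3-Br1 breaks. N5 bears a formal positive charge in the product, and Br1 appears as bromide. The step is a substitution of halide by the ring nitrogen of a pyridine-type ring. What does the transition state look like for these two bonds, and how much bonding remains in each? For the breaking bond, the computed geometries give C3-Br1 of length 1.96 Å at the path's reactant end and C3-Br1 measuring 2.63 Å at the saddle. For the forming bond, they give N5-C3 at 1.89 Å at the transition state and N5-C3 measuring 1.48 Å at the path's end. How much bonding do these distances carry? Here, the charges and the Wiberg bond orders are those of GFN2-xTB. The calculation assigns a bond order of 0.43 for N5-C3 at the saddle point beside a bond order of 0.38 for C3-Br1. Which partner supplies electrons to the new bond? The substrate has given up charge at the saddle point, and the allyl bromide has taken up charge at the saddle point. How high, then, is the climb to this structure? The neural network potential OrbMol v2 supplied the energies and coordinates. Throughout, barriers count from the separated molecules, as gas-phase electronic energy, if nothing else is said. The step carries a barrier of 36.3 kcal/mol. The path was traced from a single initial conformer. The potential was trained to match ωB97M-V/def2-TZVPD.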